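`FC(F)(F)[C:5]([O:2][C@@H:1](c1ccccn1)[CH:3]=[CH2:7])=[NH:6]`

A: The bonds at stake are N6-C7, which forms, and O2-C1, which breaks, in `FC(F)(F)[C:5]([O:2][C@@H:1](c1ccccn1)[CH:3]=[CH2:7])=[NH:6]>>FC(F)(F)[C:5](=[O:2])[NH:6][CH2:7]/[CH:3]=[CH:1]/c1ccccn1`.

B: What else changes in the drawing?

A: C5 carries the trifluoromethyl group, O2 and a double bond to N6. C1 carries the pyridine ring, O2 and C3, and C3 is double-bonded to C7. On the product side, C5-O2 rises to a double bond and N6-C5 drops to a single bond. C3-C7 drops to a single bond as well, and C1-C3 rises to a double bond. As drawn, from left to right, this step is a [3,3]-sigmatropic rearrangement of an allylic imidate to an amide (the Overman type).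

B: How are the reacting atoms linked?

A: They run as one chain: N6, C5, O2, C1, C3, C7, with N6 and C7 at its ends. In the calculation, the reacting atoms form a ring at the transition state, in the chair shape.

B: Then the questions are open. How high is the saddle point, from which point is it counted, and how far does the number move with level and medium?

A: Let us fix the setting, unless another is named: electronic energy, ωB97M-V/def2-TZVP//B3LYP-D3(BJ)/def2-SVP, the gas phase, with a barrier measured from the reactant at its lowest located minimum. On that footing the calculation gives a barrier that comes to 33.5 kcal/mol above the reactant at its lowest located minimum, in electronic energy at ωB97M-V/def2-TZVP//B3LYP-D3(BJ)/def2-SVP in the gas phase.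

B: The reactant at its lowest located minimum is one starting point. The minimum at the reactant end of the path is another. What does that one give?

A: The path has a barrier that comes to 32.8 kcal/mol above the minimum at the reactant end of the path, in electronic energy at ωB97M-V/def2-TZVP//B3LYP-D3(BJ)/def2-SVP in the gas phase.

B: Now keep the structures and change the level. What happens to the number?

A: Level after level on the same structures (the saddle point and the minima on both sides, from B3LYP-D3(BJ)/def2-SVP), the barrier in electronic energy above the reactant at its lowest located minimum in the gas phase reads 27.1 kcal/mol at B3LYP-D3(BJ)/def2-SVP, 25.3 kcal/mol at B3LYP-D3(BJ)/def2-TZVP, 32.2 kcal/mol at ωB97X-D/6-311+G(d,p) and 33.5 kcal/mol at ωB97M-V/def2-TZVP.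

B: Take the level of the geometry itself as the reference. What does the first alternative do?

A: Set against B3LYP-D3(BJ)/def2-SVP, B3LYP-D3(BJ)/def2-TZVP//B3LYP-D3(BJ)/def2-SVP lowers the barrier, counted from the reactant at its lowest located minimum, by 1.8 kcal/mol; both barriers are in electronic energy in the gas phase.

B: And the next one?

A: Set against B3LYP-D3(BJ)/def2-SVP, ωB97X-D/6-311+G(d,p)//B3LYP-D3(BJ)/def2-SVP raises the barrier, counted from the reactant at its lowest located minimum, by 5.1 kcal/mol; both barriers are in electronic energy in the gas phase.

B: What happens once a continuum surrounds the molecule?

A: Two media were tried, each with two models. For the first, at B3LYP-D3(BJ)/def2-SVP, in electronic energy, a conductor-like polarizable continuum model of toluene in place of the gas phase lowers the barrier, counted from the reactant at its lowest located minimum, by 1.6 kcal/mol. With its second model, at B3LYP-D3(BJ)/def2-SVP, in electronic energy, the SMD (solvation model based on density) continuum model of toluene in place of the gas phase lowers the barrier, counted from the reactant at its lowest located minimum, by 2.1 kcal/mol.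

B: And the other medium?

A: Here, at B3LYP-D3(BJ)/def2-SVP, in electronic energy, a conductor-like polarizable continuum model of acetonitrile in place of the gas phase lowers the barrier, counted from the reactant at its lowest located minimum, by 3.1 kcal/mol. With the second model, at B3LYP-D3(BJ)/def2-SVP, in electronic energy, the SMD (solvation model based on density) continuum model of acetonitrile in place of the gas phase lowers the barrier, counted from the reactant at its lowest located minimum, by 3.6 kcal/mol.

B: Where does the step lead, once N6-C7 stands and the amide carbonyl at C5 is in place?

A: The step has a reaction energy of -20.7 kcal/mol between the minima at the two ends of the path, in electronic energy at ωB97M-V/def2-TZVP//B3LYP-D3(BJ)/def2-SVP in the gas phase. The path shows a reaction energy of -24.7 kcal/mol between the minima at the two ends of the path, in electronic energy at B3LYP-D3(BJ)/def2-SVP in the gas phase.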